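I start with what is drawn: `FC(F)(F)c1cc[c:9]2c(c1)[c:1]([C:10](=[O:7])[O-:3])[n:2][o:4]2>>[O:7]=[C:10]=[O:3].FC(F)(F)c1cc[c:9]([O-:4])c([C:1]#[N:2])c1`. C1 carries the carboxylate group through C10. The negative charge sits on O3 as drawn. C1 is also bonded to N2, N2 to O4, and O4 to C9 of the benzene ring. That closes a five-membered ring fused to the benzene ring. The trifluoromethyl group sits para to C9.

As drawn, from left to right, this step is a Kemp decarboxylation, in which a 1,2-benzisoxazole-3-carboxylate loses carbon dioxide in one step as the N-O bond breaks.

What has to break? Two bonds: C10-C1 and N2-O4. No new bond forms between separate atoms. C10 leaves with O3 and O7 as carbon dioxide. C1 and N2 end up as the cyano group on the ring. O4 ends up as the negatively charged oxygen on C9. I commit to that list of changes.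

Next, what a forecaster expected from these structures alone. The forecaster pictured both bonds stretching together in one transition state. It reasoned that the electrons of C10-C1 start the push, so that bond should run ahead. It expected N2-O4, the receiving end, to trail slightly. The forecaster pictured C10-C1 as the longer of the two at that point. The forecaster argued that the trifluoromethyl group would take up charge from O4 and ease the barrier. It argued that the medium would solvate the spread charge less well than the compact carboxylate and would keep the barrier from going very low. The forecaster guessed a barrier height from these two pulls.

Now the calculation. I fix my terms for what comes: charges are IAO charges and bond orders are Wiberg bond orders in the IAO basis, at B3LYP-D3(BJ)/ma-def2-SVP (with p functions on hydrogen).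

Where do the two bonds begin? The optimised reactant has C10-C1 at 1.53 Å at the reactant end of the path and N2-O4 at 1.41 Å.

And at the saddle point? The optimised structure there has lengths of 1.79 Å for C10-C1 and 2.09 Å for N2-O4 at the transition state. For the carbon-carbon bond, the forecast of 2.05 Å for C10-C1 came out 0.26 Å too long. The forecast of 1.75 Å for N2-O4 came out 0.34 Å too short.

Lengths alone do not settle how far each bond has gone, so I turn to bond orders. The saddle point shows a C10-C1 bond order of 0.52 and an N2-O4 bond order of 0.37. What of the bonds that stay? The cyano end shows a C1-N2 bond order of 2.13. The departing carbon dioxide shows an O3-C10 bond order of 1.66 and an O7-C10 bond order of 1.66. On the ring I find an O4-C9 bond order of 1.37.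

Now I put the two breaking bonds on one scale. Here C10-C1 stands at 44% of its change in bond order, while N2-O4 stands at 65% of its change in bond order. As for the sequence, along the path C10-C1 lags behind N2-O4. The blind forecast that C10-C1 would be further along than N2-O4 at the transition state does not hold: N2-O4 is further along than C10-C1 at the transition state.

Where on the path does this point sit? The two breaking bonds have made 55% of their change in bond order on average at the transition state, and this is a central transition state.

Now the height. Barriers are counted from the minimum at the reactant end of the path; unless something else is named they are given in electronic energy, in a conductor-like polarizable continuum model of acetonitrile, at ωB97M-V/def2-TZVP//B3LYP-D3(BJ)/ma-def2-SVP (with p functions on hydrogen); the geometries were optimised in that medium too. For this step the calculation gives a barrier in electronic energy above the minimum at the reactant end of the path at ωB97M-V/def2-TZVP//B3LYP-D3(BJ)/ma-def2-SVP (with p functions on hydrogen) in a conductor-like polarizable continuum model of acetonitrile that comes to 26.6 kcal/mol. The blind forecast of 19.0 kcal/mol for the barrier in electronic energy above the minimum at the reactant end of the path at ωB97M-V/def2-TZVP//B3LYP-D3(BJ)/ma-def2-SVP (with p functions on hydrogen) in a conductor-like polarizable continuum model of acetonitrile came out 7.6 kcal/mol too low.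

Where does the step end? The products lie at a -27.7 kcal/mol reaction energy in electronic energy between the minima at the two ends of the path at ωB97M-V/def2-TZVP//B3LYP-D3(BJ)/ma-def2-SVP (with p functions on hydrogen) in a conductor-like polarizable continuum model of acetonitrile.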